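I start with what sits on the reacting atoms in this step: `CC[C:7](=[O:3])/[CH:1]=[CH:4]\[O:6][Si:2](C)(C)C>>CC/[C:7]([O:3][Si:2](C)(C)C)=[CH:1]/[CH:4]=[O:6]`. C7 carries the ethyl group and the carbonyl oxygen O3. C1 carries one hydrogen and links C7 to C4. C4 carries one hydrogen and O6. O6 carries the trimethylsilyl group. Now I read across the arrow. O3-Si2 forms and O6-Si2 breaks. C7-C1 rises to a double bond and C1-C4 drops to a single bond. C4-O6 rises to a double bond and O3-C7 drops to a single bond.

The step drawn here, read from left to right, is a 1,5-shift of a silyl group between the two oxygens of a silyl enol ether of a 1,3-dicarbonyl compound.

What should that cost? The forecaster reasoned that O3 and O6 would sit on the same side of the C1-C4 double bond. The forecaster pictured silicon briefly bound to both oxygens and five-coordinate. It thought silicon would tolerate that well. The forecaster expected no charge separation to be needed. The main cost should be stretching the silicon-oxygen bond to O6 and bending the skeleton.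

And the two ends? The forecaster argued that the ketone carbonyl of the reactant would be stronger than the aldehyde carbonyl of the product. The trisubstituted enol ether double bond of the product should be the more stabilized alkene. The forecaster judged that the ketone would outweigh that gain, so the step should be close to thermoneutral and marginally uphill.

Now I need an energy. The level is ωB97M-V/def2-TZVP//B3LYP-D3(BJ)/def2-SVP in the gas phase and the energies are given in electronic energy, unless something else is named; a barrier is counted from the reactant at its lowest located minimum. The calculation gives a 10.2 kcal/mol barrier in electronic energy above the reactant at its lowest located minimum at ωB97M-V/def2-TZVP//B3LYP-D3(BJ)/def2-SVP in the gas phase. The blind forecast of 17.0 kcal/mol for the barrier in electronic energy above the reactant at its lowest located minimum at ωB97M-V/def2-TZVP//B3LYP-D3(BJ)/def2-SVP in the gas phase came out 6.8 kcal/mol too high.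

From where do I count? A second count gives a 10.2 kcal/mol barrier in electronic energy above the minimum at the reactant end of the path at ωB97M-V/def2-TZVP//B3LYP-D3(BJ)/def2-SVP in the gas phase.

Next I vary the method and keep the structures. Keeping the structures of the saddle point and of the minima on both sides as B3LYP-D3(BJ)/def2-SVP gave them, the barrier in electronic energy above the reactant at its lowest located minimum in the gas phase is 10.2 kcal/mol at B3LYP-D3(BJ)/def2-SVP, 9.9 kcal/mol at PBE0-D3(BJ)/def2-TZVP, 10.7 kcal/mol at ωB97X-D/def2-SVP and 10.2 kcal/mol at ωB97M-V/def2-TZVP. I take the shifts one at a time. Set against B3LYP-D3(BJ)/def2-SVP, PBE0-D3(BJ)/def2-TZVP//B3LYP-D3(BJ)/def2-SVP moves the barrier, counted from the reactant at its lowest located minimum, by 0.3 kcal/mol, which counts as about the same, both in electronic energy in the gas phase. Set against B3LYP-D3(BJ)/def2-SVP, ωB97X-D/def2-SVP//B3LYP-D3(BJ)/def2-SVP moves the barrier, counted from the reactant at its lowest located minimum, by 0.4 kcal/mol, which counts as about the same, both in electronic energy in the gas phase.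

Where does the step lead? The path has a -0.2 kcal/mol reaction energy in electronic energy between the minima at the two ends of the path at ωB97M-V/def2-TZVP//B3LYP-D3(BJ)/def2-SVP in the gas phase. I also note a -0.7 kcal/mol reaction energy in electronic energy between the minima at the two ends of the path at B3LYP-D3(BJ)/def2-SVP in the gas phase. The two sides show a -0.2 kcal/mol reaction energy in electronic energy between the separate, relaxed molecules of the two sides at ωB97M-V/def2-TZVP//B3LYP-D3(BJ)/def2-SVP in the gas phase. The blind forecast of 1.0 kcal/mol for the reaction energy in electronic energy between the separate, relaxed molecules of the two sides at ωB97M-V/def2-TZVP//B3LYP-D3(BJ)/def2-SVP in the gas phase came out 1.2 kcal/mol too high, which counts as a hit.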